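What has to happen to the bonds in `O=[c:3]1[o:1][c:2](-c2ccc(-c3ccccc3Cl)cc2)[n:7][s:8]1>>O=[C:3]=[O:1].Clc1ccccc1-c1ccc([C:2]#[N+:7][S-:8])cc1`, and what does the barrier of this step come to?

Two bonds have to break, C2-O1 and S8-C3, and two further bonds change their order, C2-N7 and C3-O1. As drawn, from left to right, this step is a loss of carbon dioxide from a 1,3,4-oxathiazol-2-one to a nitrile sulfide.

Take the reactant atom by atom. It holds one five-membered ring, which runs through C3, O1, C2, N7 and S8, and S8 is bonded back to C3. C3 is the carbonyl carbon of this ring: it carries an exocyclic oxygen and is bonded to O1 on one side and to S8 on the other. O1 links C3 to C2. C2 stands between O1 and N7, and it is the one ring atom with a carbon substituent. That substituent is a para-disubstituted benzene ring. The position opposite C2 on this ring carries a second benzene ring, and the second ring has a chlorine on the carbon next to the bond between the two rings. N7 and S8 carry no substituent, and the nitrogen-sulfur bond stays in place throughout.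

Now the changes. With C2-O1 and S8-C3 broken, the five-membered ring is gone and two molecules stand in its place. One is carbon dioxide: C3-O1 rises to a double bond, and C3 bears two doubly bonded oxygens. The other is the nitrile sulfide: C2-N7 is a triple bond, N7 bears a formal positive charge, and S8 is a terminal atom with a formal negative charge. The two benzene rings and the chlorine are drawn alike on both sides of the reaction.

Both barriers count from the reactant at its lowest located minimum, at B3LYP-D3(BJ)/def2-SVP, with geometries and harmonic frequencies of that level, as an ideal gas at 298.15 K and 1 atm; in this class one molecule passes through the saddle point. Added here are the changes in zero-point energy and thermal enthalpy and the entropy term, which is minus the temperature times the change in entropy. This reaction's barrier: 33.7 kcal/mol in electronic energy, 30.3 kcal/mol in free energy; the correction is -3.4 kcal/mol. The entropy term alone comes to -1.8 kcal/mol: a single molecule keeps its translation and nearly all its rotation on the way to the saddle point. 197 reactions counted for the class: a median correction of -3.4 kcal/mol, four in five between -4.0 kcal/mol and -2.9 kcal/mol; here it lies inside that range. What to try on a further reaction of the class: take off 3.4 kcal/mol, allow a margin of 0.6 kcal/mol; at least four cases in five stayed inside that. 33.7 kcal/mol less 3.4 kcal/mol leaves 30.3 kcal/mol; computed: 30.3 kcal/mol; the gap, 0.0 kcal/mol, lies inside the margin.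

How often such an estimate holds was counted on some computed cases of the class; for further cases it may hold less often.

This step's electronic barrier is better taken from ωB97M-V/def2-TZVP, which on the same geometries gives 41.4 kcal/mol.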